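`C[C:6](O)([OH:5])[C:3]1=[CH:7][CH:2]1C`

Notes to self. The ring in which the bonds change at the saddle point has six atoms: C2, H5, O5, C6, C3 and C7. The step is `C[C:6](O)([OH:5])[C:3]1=[CH:7][CH:2]1C>>C[C:6](O)=[O:5].C[CH2:2][C:3]#[CH:7]`. The reactant `C[CH:2]1[CH:7]=[C:3]1[C:6](C)(O)[OH:5]` has a three-membered carbon ring made of C2, C3 and C7, drawn with the double bond between C3 and C7. C3 carries C6, and C6 holds a methyl group and two hydroxyl groups; one of these is O5 with H5 on it.

Reading the bonds off the drawing: H5-O5 breaks and C2-H5 forms, which moves the hydrogen from oxygen to the ring carbon. C3-C6 breaks, which separates the two fragments. C2-C7 breaks, which opens the small ring. C6-O5 rises to a double bond, giving the acid `CC(=O)O`. In the other product, `[CH:7]#[C:3][CH2:2]C`, C3 and C7 are drawn with a triple bond between them, and C2 has become a methylene group.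

The saddle point and the minima on both sides were optimised at B3LYP-D3(BJ)/def2-SVP; every other level named below is a single point on those structures. What I want to keep for later: how high is the barrier at the geometry's own level, and what do the other two levels give for it? How does the reaction energy come out at each of them? What does the dispersion term do to the barrier?

Convention for these notes: energies are given in electronic energy at B3LYP-D3(BJ)/def2-SVP in the gas phase, unless something else is named, and a barrier is counted from the minimum at the reactant end of the path.

Barriers to begin with: the barrier in electronic energy above the minimum at the reactant end of the path in the gas phase, always with the saddle point and the minima on both sides as optimised at B3LYP-D3(BJ)/def2-SVP, comes to 53.0 kcal/mol at B3LYP-D3(BJ)/def2-SVP, 53.6 kcal/mol at B3LYP/def2-SVP and 62.0 kcal/mol at M06-2X/def2-TZVP.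

Now the reaction energies, same order of levels. At the geometry's own level the calculation finds a -27.2 kcal/mol reaction energy in electronic energy between the minima at the two ends of the path at B3LYP-D3(BJ)/def2-SVP in the gas phase. Leaving the dispersion term out gives a -28.2 kcal/mol reaction energy in electronic energy between the minima at the two ends of the path at B3LYP/def2-SVP//B3LYP-D3(BJ)/def2-SVP in the gas phase. The third level has a -23.7 kcal/mol reaction energy in electronic energy between the minima at the two ends of the path at M06-2X/def2-TZVP//B3LYP-D3(BJ)/def2-SVP in the gas phase.

Then the shifts against the geometry's own level. For the dispersion term, at B3LYP-D3(BJ)/def2-SVP, in electronic energy, the D3(BJ) dispersion term moves the barrier, counted from the minimum at the reactant end of the path, by 0.5 kcal/mol, which counts as about the same. For the third level, going from B3LYP-D3(BJ)/def2-SVP to M06-2X/def2-TZVP//B3LYP-D3(BJ)/def2-SVP, in electronic energy in the gas phase, raises the barrier, counted from the minimum at the reactant end of the path, by 9.0 kcal/mol.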